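Start with the groups on the ring. In `O=[c:6]1[o:5][c:4](-c2ccccc2)[n:3][n:2]1C(F)F` a phenyl group sits on C4 and a difluoromethyl group on N2. The carbonyl carbon C6 is bonded to N2 and to the ring oxygen O5, and O5 is bonded in turn to C4. N3 carries no substituent and is bonded to N2 and C4. These five atoms make up a five-membered ring. The step as drawn is `O=[c:6]1[o:5][c:4](-c2ccccc2)[n:3][n:2]1C(F)F>>O=[C:6]=[O:5].FC(F)[N-:2][N+:3]#[C:4]c1ccccc1`.

As drawn, from left to right, this step is a loss of carbon dioxide from a 1,3,4-oxadiazol-2(3H)-one to a nitrile imine.

One molecule stands on the left and two stand on the right. Two bonds break, C4-O5 and N2-C6, and both are ring bonds. They are the two links that hold a three-atom unit in the ring: O5, C6 and the carbonyl oxygen. No new bond forms between atoms that are unconnected in the reactant, and the bond between the two nitrogens stays in place, as do the bonds to the phenyl and difluoromethyl groups. The three-atom unit leaves as `O=[C:6]=[O:5]`, in which C6-O5 rises to a double bond and C6 bears two doubly bonded oxygens. What remains is the open chain `FC(F)[N-:2][N+:3]#[C:4]c1ccccc1`. Its new feature is the triple bond C4-N3, with the phenyl group on C4 and a formal positive charge on N3. At the far end of the chain, N2 bears the difluoromethyl group and a formal negative charge.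

Both barriers count from the reactant at its lowest located minimum, at B3LYP-D3(BJ)/def2-SVP in the gas phase, with geometries and harmonic frequencies of that level; in this class one molecule passes through the saddle point. Added here is the change in zero-point energy, the energy that a molecule's vibrations keep even at absolute zero. 49.8 kcal/mol in electronic energy, 46.9 kcal/mol with zero-point energy: a correction of -2.9 kcal/mol. Four in five of 83 counted reactions of the class show a correction from -3.6 kcal/mol to -3.0 kcal/mol, median -3.3 kcal/mol. Taking 3.3 kcal/mol off the electronic barrier of each of these reactions gave the one with zero-point energy to within 0.3 kcal/mol in at least four cases in five: the margin to keep. For this reaction the median correction gives 46.5 kcal/mol, the computed barrier 46.9 kcal/mol: a gap of 0.4 kcal/mol, outside the margin.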